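Bonds to account for in `C[C:6](C)(C#N)[C:1](=[O:8])[N-:3][Br:7]>>C[C:6](C)(C#N)[N:3]=[C:1]=[O:8].[Br-:7]`: C6-N3 forms, C6-C1 breaks, N3-Br7 breaks. As drawn, from left to right, this step is a Hofmann rearrangement of an N-haloamide anion to an isocyanate and a halide ion.

Reading the two sides: on the left, N3 carries the negative charge and the bromine, and C1 carries O8 and C6. C6 holds two methyl groups and the cyano group. On the right, that same C6 sits on N3, the bromine has gone off as free bromide, and C1 is a carbon between two double bonds, one to N3 and one to O8. So C1-N3 rises to a double bond.

One saddle point lies between these two sides, and the word "barrier" still leaves things open. How high is it above the anion? Does that height stay put as the kind of energy changes? And where does the count start?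

Convention for these notes: the setting, unless another is named: electronic energy, ωB97M-V/def2-TZVP//B3LYP-D3(BJ)/ma-def2-SVP (with p functions on hydrogen), a conductor-like polarizable continuum model of water, with a barrier measured from the reactant at its lowest located minimum; the geometries were optimised in that medium too.

Bare electronic energy comes first, and the calculation places this step at a barrier that comes to 26.1 kcal/mol in electronic energy above the reactant at its lowest located minimum at ωB97M-V/def2-TZVP//B3LYP-D3(BJ)/ma-def2-SVP (with p functions on hydrogen) in a conductor-like polarizable continuum model of water.

Now up the ladder of energies, one rung at a time. The next rung brings a barrier that comes to 24.1 kcal/mol in electronic energy with zero-point energy above the reactant at its lowest located minimum at ωB97M-V/def2-TZVP//B3LYP-D3(BJ)/ma-def2-SVP (with p functions on hydrogen) in a conductor-like polarizable continuum model of water.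

The enthalpy of activation is the enthalpy difference between saddle point and reactant: electronic energy plus zero-point energy plus the thermal and pressure-volume terms. On that footing the climb comes out as a barrier that comes to 24.5 kcal/mol in enthalpy above the reactant at its lowest located minimum at ωB97M-V/def2-TZVP//B3LYP-D3(BJ)/ma-def2-SVP (with p functions on hydrogen) in a conductor-like polarizable continuum model of water.

Free energy is the next rung, with a barrier that comes to 23.3 kcal/mol in free energy (harmonic, 1 atm) above the reactant at its lowest located minimum at ωB97M-V/def2-TZVP//B3LYP-D3(BJ)/ma-def2-SVP (with p functions on hydrogen) in a conductor-like polarizable continuum model of water. Giving the low modes their own treatment brings a barrier that comes to 23.5 kcal/mol in free energy (low modes after Grimme, 1 atm) above the reactant at its lowest located minimum at ωB97M-V/def2-TZVP//B3LYP-D3(BJ)/ma-def2-SVP (with p functions on hydrogen) in a conductor-like polarizable continuum model of water.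

The standard state is the top rung, and the harmonic treatment there has a barrier that comes to 23.3 kcal/mol in free energy (harmonic, 1 M) above the reactant at its lowest located minimum at ωB97M-V/def2-TZVP//B3LYP-D3(BJ)/ma-def2-SVP (with p functions on hydrogen) in a conductor-like polarizable continuum model of water. Its partner with the low-mode treatment is a barrier that comes to 23.5 kcal/mol in free energy (low modes after Grimme, 1 M) above the reactant at its lowest located minimum at ωB97M-V/def2-TZVP//B3LYP-D3(BJ)/ma-def2-SVP (with p functions on hydrogen) in a conductor-like polarizable continuum model of water.

Next, the starting point. The left side of the drawing is one anion, so there are no two partners to separate and no complex of two molecules to count from. A second zero is available all the same, the end of the path itself. Counted from there, the step has a barrier that comes to 26.1 kcal/mol in electronic energy above the minimum at the reactant end of the path at ωB97M-V/def2-TZVP//B3LYP-D3(BJ)/ma-def2-SVP (with p functions on hydrogen) in a conductor-like polarizable continuum model of water.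

Where does the step lead? To the isocyanate and free bromide.

The step has a -39.2 kcal/mol reaction energy in electronic energy between the minima at the two ends of the path at B3LYP-D3(BJ)/ma-def2-SVP (with p functions on hydrogen) in a conductor-like polarizable continuum model of water.

It shows a -36.7 kcal/mol reaction energy in electronic energy between the minima at the two ends of the path at ωB97M-V/def2-TZVP//B3LYP-D3(BJ)/ma-def2-SVP (with p functions on hydrogen) in a conductor-like polarizable continuum model of water.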